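Which bonds have to be made and which broken in `C[C:5]1=[C:1](Br)[C@@:2]2(C(F)(F)F)[C:11](=O)[O:4][C@@H:8]1[CH:10]=[CH:7]2>>O=[C:11]=[O:4].C[c:5]1[cH:8][cH:10][cH:7][c:2](C(F)(F)F)[c:1]1Br`? The step drawn here, read from left to right, is a retro-Diels-Alder loss of carbon dioxide from the bicyclic adduct of a 2-pyrone and an alkyne. Follow the labels and you find two bonds to break, C2-C11 and C8-O4, and no pair of separate atoms joined by a new bond. What is the reactant? It is a bicycle: a six-membered carbon ring spanned by a lactone bridge. That bridge runs from C2 through the carbonyl carbon C11 and the ring oxygen O4 to C8. C2 and C8 are the two bridgeheads: C2 carries the trifluoromethyl group, and C8 carries a hydrogen. Between them, on one side of the carbon ring, lies the double bond C1-C5, with bromine on C1 and a methyl group on C5. On the other side lies the double bond C7-C10, with a hydrogen on each of its carbons. What comes away from the bicycle? C11 and O4 depart as one unit with the carbonyl oxygen, and O4-C11 rises to a double bond, giving carbon dioxide. And the other product? It is `C[c:5]1[cH:8][cH:10][cH:7][c:2](C(F)(F)F)[c:1]1Br`, a benzene ring with methyl on C5, bromine on C1 and the trifluoromethyl group on C2. In that ring, C2-C7, C2-C1, C8-C5 and C8-C10 gain double-bond character, while C1-C5 and C7-C10, drawn double in the reactant, become bonds of the benzene ring. One level serves throughout, B3LYP-D3(BJ)/def2-SVP, and the energies are electronic; barriers are heights above the reactant at its lowest located minimum; a solvent model enters by single points alone, on the geometries optimised in the gas phase. The barrier of this step is 15.9 kcal/mol in the gas phase, 15.2 kcal/mol in a conductor-like polarizable continuum model of acetonitrile, and the shift is -0.7 kcal/mol. Across the 367 steps counted in this class, a median shift of -1.0 kcal/mol is found, and a span of -1.8 kcal/mol to -0.2 kcal/mol for eight of ten; this step belongs to those counted and lies within that span. As for a further step of this class, to get the barrier in the conductor-like model of acetonitrile, take 1.0 kcal/mol off the one in the gas phase, the margin being 0.8 kcal/mol, the span's greatest distance from the median; no error of a continuum model is in that margin, only the spread of the shift; with 0.8 kcal/mol of margin on 1.0 kcal/mol, eight cases of ten share the sign of the shift, while its size runs from -1.8 kcal/mol to -0.2 kcal/mol. With this step's own numbers the rule reads 15.9 kcal/mol less 1.0 kcal/mol, or 14.9 kcal/mol, and the calculation in the conductor-like model of acetonitrile has 15.2 kcal/mol, a distance of 0.3 kcal/mol, inside the margin; the barrier in the gas phase, left as it is, lies 0.7 kcal/mol from the value computed in the conductor-like model of acetonitrile.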